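Which bonds are made and broken between the named atoms in `CO[C@H:7](C)[CH2:4][S@:2](C)=[O:3]>>CO[C:7](C)=[CH2:4].C[S:2][OH:3]`, and how high is the barrier of this step?

The step drawn here, read from left to right, is a sulfoxide syn elimination.

H7-O3 forms, H7-C7 breaks, C4-S2 breaks, C7-C4 rises to a double bond, and S2-O3 drops to a single bond.

The reactant is a single neutral molecule built on a short carbon chain. C7 is a stereocentre with four different substituents: a methoxy group, a methyl group, H7 and C4. C4 is a methylene group that links C7 to S2. S2 is the second stereocentre, and it bears C4, a methyl group and O3, which is doubly bonded to it as drawn. Read along the skeleton, the reacting atoms run C7, C4, S2, O3, with H7 on C7 at one end of that chain and O3 at the other. C4 stands between the carbon that carries H7 and the sulfur. The two hydrogens on C4 are unlabelled and stay on it. The methoxy group and both methyl groups stay on the atoms that carry them in the reactant.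

The one molecule gives two neutral products, and neither C7 nor S2 is a stereocentre in them. The new C7-C4 double bond makes the first product an alkene: C7 now bears the methoxy group, the methyl group and C4, and C4 is a methylene end. The second product holds the new H7-O3 bond: S2 bears its methyl group and O3, and O3 bears the former H7.

On geometries from B3LYP-D3(BJ)/def2-SVP throughout: electronic energies in the gas phase, with barriers from the reactant at its lowest located minimum.

The barrier of this step: 27.4 kcal/mol at B3LYP-D3(BJ)/def2-SVP; 39.7 kcal/mol at ωB97M-V/def2-TZVP; the move, +12.3 kcal/mol.

The class's own record, 48 steps computed alike: a median move of +12.1 kcal/mol, eight of ten from +10.3 kcal/mol to +13.9 kcal/mol: this step lies inside that span.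

The barrier at B3LYP-D3(BJ)/def2-SVP with the class's median added came within 1.8 kcal/mol of the barrier at ωB97M-V/def2-TZVP in eight of ten or more of these steps: allow for as much on a next step of the class.

For this step the sum is 39.5 kcal/mol and the barrier at ωB97M-V/def2-TZVP 39.7 kcal/mol: 0.2 kcal/mol apart, within the allowance; with nothing added the two barriers lie 12.3 kcal/mol apart; this step is itself among the 48 steps counted.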